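`C/[CH:9]=[CH:8]/[CH+]/[CH:3]=[CH:5]/c1ccccc1`

A methyl group sits on C9 and a phenyl group on C5 in the step `C/[CH:9]=[CH:8]/[CH+]/[CH:3]=[CH:5]/c1ccccc1>>C[C@@H:9]1[CH+:8]C=[CH:3][C@H:5]1c1ccccc1`. Each of these two carbons also bears one hydrogen, and they stand at the two ends of a chain of five carbons.

The step drawn here, read from left to right, is a 4 pi electrocyclic ring closure of a pentadienyl cation.

What is the reactant? It is the open-chain cation `C/[CH:9]=[CH:8]/[CH+]/[CH:3]=[CH:5]/c1ccccc1`. Its chain runs from C9 through C8 and an unlabelled central carbon to C3 and C5. A double bond joins C9 to C8, a second joins C3 to C5, and both are drawn trans. The central carbon carries one hydrogen and, as drawn, the formal positive charge. C8 and C3 each carry one hydrogen as well, so the methyl and phenyl groups are the only substituents on the chain.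

Which bonds change? The two ends of the chain join: C9-C5 forms. C9-C8 drops to a single bond, and C3-C5 drops to a single bond. Nothing leaves the molecule, and the phenyl ring itself is drawn the same on both sides.

What is new in the product? The new bond closes a five-membered carbon ring, `C[C@@H:9]1[CH+:8]C=[CH:3][C@H:5]1c1ccccc1`. C9 now bears the methyl group and one hydrogen, C5 the phenyl group and one hydrogen, and both are drawn as stereocentres with a defined configuration. The formal positive charge now stands on C8, and the ring's one double bond lies between C3 and the unlabelled carbon.

Counted from the reactant at its lowest located minimum: electronic energies, gas phase, geometries from B3LYP-D3(BJ)/def2-SVP throughout. At M06-2X/def2-TZVP this step's barrier is 18.8 kcal/mol, at ωB97M-V/def2-TZVP 16.3 kcal/mol: a move by -2.5 kcal/mol. Over 188 steps of the class, computed alike, that change has a median of -1.2 kcal/mol; its middle eight tenths run from -1.7 kcal/mol to -0.8 kcal/mol: this step lies under the lower end of that span. Add the class's median to a barrier at M06-2X/def2-TZVP: in eight of ten or more of these steps the sum lay within 0.5 kcal/mol of the barrier at ωB97M-V/def2-TZVP; on a next step of the class allow for as much. This step's own sum, 17.6 kcal/mol, misses its barrier at ωB97M-V/def2-TZVP by 1.3 kcal/mol: more than the allowance; taken as it is, the barrier at M06-2X/def2-TZVP misses that at ωB97M-V/def2-TZVP by 2.5 kcal/mol; this step is one of the 188 steps counted.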